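Which bonds have to be made and broken, named by their atom labels, in `C/[N:1]=[C:3](\N)[C:4](=[O:5])[NH:8]N>>C[N:1]([C:3](N)=[C:4]=[O:5])[NH:8]N`?

What changes in this step is this: a nitrogen-nitrogen bond forms, a carbon-nitrogen bond breaks, a carbon-carbon single bond becomes a double bond and a carbon-nitrogen double bond becomes a single bond; the class of this step holds steps that start from one molecule, taken from a public data set and computed anew, that share one pattern of such changes with it. Of a structure only the changing bonds, and which of them have an atom in common, decide on membership; 9 non-hydrogen atoms is the largest member's size.

What is the starting molecule? It is an open chain with no formal charge, an amidine joined to a hydrazide through C4-C3. N1 carries a methyl group and stands double-bonded to C3. C3 also carries an amino group. C4 is a carbonyl carbon with O5 as its oxygen, and its remaining bond goes to N8. N8 carries one hydrogen and a terminal amino group.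

Which atoms take part in the change? N8, with its hydrogen and its terminal amino group, is bonded to C4 in the reactant and to N1 in the product. N8-C4 breaks and N8-N1 forms. C3-N1 drops to a single bond and C4-C3 rises to a double bond.

Where is there a ring? At the saddle point four of the five labelled atoms form a ring, and the other labelled atom lies outside it.

What is new in the product? The new bond N8-N1 gives a chain of three nitrogens with N8 in the middle, and N1 now bears the methyl group, C3 and N8. C3 bears its amino group, N1 and a double bond to C4. C4 bears double bonds to C3 and O5, which makes the product a ketene.

Counted from the minimum at the reactant end of the path: electronic energies, gas phase, geometries from B3LYP-D3(BJ)/def2-SVP throughout.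

+2.9 kcal/mol: by so much this step's barrier moves from B3LYP-D3(BJ)/def2-SVP, 97.0 kcal/mol, to ωB97M-V/def2-TZVP, 99.9 kcal/mol. Eight of ten of the 67 steps of its class computed alike show a move between -0.9 kcal/mol and +4.8 kcal/mol, with a median of +2.0 kcal/mol: this step lies inside that span. A median move of +2.0 kcal/mol is less than the scatter around it: the allowance counts for more than the median; for a next step of this class computed alike, add the class's median to its barrier at B3LYP-D3(BJ)/def2-SVP and allow 2.9 kcal/mol either way for the barrier at ωB97M-V/def2-TZVP: the sum lay that near in eight of ten or more of the steps counted. If nothing is added, this step's barrier at B3LYP-D3(BJ)/def2-SVP is 2.9 kcal/mol off the one at ωB97M-V/def2-TZVP; once the median is added the distance is 0.9 kcal/mol (the sum: 99.0 kcal/mol): within the allowance. This step is one of the 67 steps counted.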